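What sits on the reacting atoms? In `[CH2:4]=[S+:2][O-:9]` the carbon C4 carries two hydrogens and is doubly bonded to S2. S2 bears the positive charge and is joined to O9, which bears the negative one. In `C/[CH:7]=[CH:5]\c1cc(F)cc(F)c1` the double bond runs between C7, which carries a methyl group, and C5, which carries a phenyl ring with two fluorines. C4 and O9 are the two ends of the three-atom chain.

Which bonds can change? The chain can add across the alkene in two ways, and either way a ring of five atoms closes. On the paths named methyl-bearing carbon at carbon, C4-C7 and O9-C5 form. That connection is `[CH2:4]=[S+:2][O-:9].C/[CH:7]=[CH:5]\c1cc(F)cc(F)c1>>C[C@@H:7]1[CH2:4][S:2][O:9][C@@H:5]1c1cc(F)cc(F)c1`, and it leads to rings such as `C[C@@H:7]1[CH2:4][S:2][O:9][C@@H:5]1c1cc(F)cc(F)c1`. On the paths named methyl-bearing carbon at oxygen, C4-C5 and O9-C7 form instead, leading to `C[C@@H:7]1[O:9][S:2][CH2:4][C@@H:5]1c1cc(F)cc(F)c1`. In both connections C4-S2 drops to a single bond, and so does the bond between C5 and C7. Each connection comes in an endo and an exo form. That gives four paths from the same two molecules.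

How should the four rank? The forecaster reasoned that C4 would be the nucleophilic end of the chain. The forecaster assumed that the two fluorines would make the alkene electron-poor. It reasoned that the filled orbital of the chain would then meet the empty orbital of the alkene. The forecaster expected that empty orbital to be largest on C7. It reasoned that any positive character should be best tolerated at C5 next to the ring. Both arguments should put C4 on C7 and O9 on C5. The reverse connection would set C4 against the ring and waste the ring's stabilisation, so it should lie higher in both shapes. The forecaster argued that the endo shape would turn the methyl group and the ring toward sulfur and oxygen with no strong attraction to compensate. Exo should then lie below endo in each connection, by a margin that should stay smaller than the gap between connections.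

What follows is electronic energy at ωB97M-V/def2-TZVP on geometries from B3LYP-D3(BJ)/def2-SVP in the gas phase wherever nothing else is named, with each barrier counted from the separated molecules. The blind forecast that the barriers would rise in the order the exo methyl-bearing carbon at carbon path, the endo methyl-bearing carbon at carbon path, the exo methyl-bearing carbon at oxygen path and the endo methyl-bearing carbon at oxygen path does not hold: in rising order of the barrier in electronic energy above the separated molecules at ωB97M-V/def2-TZVP//B3LYP-D3(BJ)/def2-SVP in the gas phase: the endo methyl-bearing carbon at oxygen path, 19.3 kcal/mol, and the endo methyl-bearing carbon at carbon path, 19.8 kcal/mol, and the exo methyl-bearing carbon at oxygen path, 19.9 kcal/mol, about the same; the exo methyl-bearing carbon at carbon path, 21.7 kcal/mol.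

How do the closest paths stand against each other? The barrier in electronic energy above the separated molecules at ωB97M-V/def2-TZVP//B3LYP-D3(BJ)/def2-SVP in the gas phase of the endo methyl-bearing carbon at oxygen path and that of the endo methyl-bearing carbon at carbon path lie 0.5 kcal/mol apart, which counts as about the same, and the endo methyl-bearing carbon at oxygen path and the endo methyl-bearing carbon at carbon path lie too close to name a winner. Within the oxygen pair, the barrier in electronic energy above the separated molecules at ωB97M-V/def2-TZVP//B3LYP-D3(BJ)/def2-SVP in the gas phase of the exo methyl-bearing carbon at oxygen path and that of the endo methyl-bearing carbon at oxygen path lie 0.6 kcal/mol apart, which counts as about the same. The barrier in electronic energy above the separated molecules at ωB97M-V/def2-TZVP//B3LYP-D3(BJ)/def2-SVP in the gas phase of the exo methyl-bearing carbon at carbon path lies 2.4 kcal/mol above that of the endo methyl-bearing carbon at oxygen path.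

What do the four saddle points look like? By bond order is meant the Wiberg bond order in the IAO basis, at B3LYP-D3(BJ)/def2-SVP.

The endo structure with C4 on C7 has lengths of 2.12 Å for C4-C7 and 2.44 Å for O9-C5 at the transition state of the endo methyl-bearing carbon at carbon path. C4-C7 has covered 43% of the way to its product bond order, while O9-C5 has covered 21% of the way to its product bond order. C4-C7 is further along than O9-C5 at the transition state of the endo methyl-bearing carbon at carbon path.

The exo structure with C4 on C5 has lengths of 2.23 Å for C4-C5 and 2.15 Å for O9-C7 at the transition state of the exo methyl-bearing carbon at oxygen path. C4-C5 has covered 38% of the way to its product bond order, while O9-C7 has covered 35% of the way to its product bond order. At the transition state of the exo methyl-bearing carbon at oxygen path, C4-C5 and O9-C7 are about equally far along.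

The exo structure with C4 on C7 shows lengths of 2.13 Å for C4-C7 and 2.40 Å for O9-C5 at the transition state of the exo methyl-bearing carbon at carbon path. C4-C7 has covered 42% of the way to its product bond order, while O9-C5 has covered 24% of the way to its product bond order. At the transition state of the exo methyl-bearing carbon at carbon path, C4-C7 is further along than O9-C5.

The endo structure with C4 on C5 shows lengths of 2.23 Å for C4-C5 and 2.19 Å for O9-C7 at the transition state of the endo methyl-bearing carbon at oxygen path. C4-C5 has covered 37% of the way to its product bond order, while O9-C7 has covered 33% of the way to its product bond order.

Where on the way to the rings do these structures stand? In the calculation, the transition state is early in all four paths.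

What remains is the energy of the rings themselves. In rising order of the reaction energy in electronic energy between the separate, relaxed molecules of the two sides at ωB97M-V/def2-TZVP//B3LYP-D3(BJ)/def2-SVP in the gas phase: the endo methyl-bearing carbon at oxygen path, -38.3 kcal/mol, and the exo methyl-bearing carbon at oxygen path, -38.2 kcal/mol, about the same; the endo methyl-bearing carbon at carbon path, -36.6 kcal/mol, and the exo methyl-bearing carbon at carbon path, -36.6 kcal/mol, about the same.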